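`N#CC[C:7](CC#N)=[S+:3][O-:1].c1coc([C:2]#[CH:6])n1>>N#CC[C:7]1(CC#N)[S:3][O:1][CH:6]=[C:2]1c1ncco1`

`N#CC[C:7](CC#N)=[S+:3][O-:1].FC(F)(F)[C:2]#[CH:6]>>N#CC[C:7]1(CC#N)[S:3][O:1][CH:6]=[C:2]1C(F)(F)F`

Read from left to right, both reactions drawn here are of one class: each is a 1,3-dipolar cycloaddition of a sulfine (a thiocarbonyl oxide) to an alkyne.

The oxazol-2-yl member and the trifluoromethyl member share one sulfine. Its central carbon, C7, carries two cyanomethyl groups and a double bond to S3; S3 bears a formal positive charge and is singly bonded to O1, which bears a formal negative charge. The second reactant of each member is a terminal alkyne, with the triple bond C2-C6 and one hydrogen on C6. The same two bonds form in both reactions: C7-C2 joins the sulfine carbon to the substituted alkyne carbon, and O1-C6 joins the sulfine oxygen to the alkyne carbon that bears the hydrogen. No bond is drawn as breaking. C7-S3 drops to a single bond, and C2-C6 drops to a double bond. The one group that is changed stands on C2, an atom that gains a bond. In the oxazol-2-yl member it is an oxazole ring, a five-membered ring with one oxygen and one nitrogen, attached through the ring carbon that lies between those two atoms. In the trifluoromethyl member it is a carbon bearing three fluorines. Each product is an uncharged five-membered ring running C7, S3, O1, C6, C2 and back to C7, with both cyanomethyl groups on C7 and the changed group on C2.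

The numbers compared are electronic energies in the gas phase; the geometries come from B3LYP-D3(BJ)/def2-SVP for both levels; both members' barriers are counted from the separated molecules; which barrier is the lower is said only for gaps over 1.0 kcal/mol. The oxazol-2-yl member's barrier stands at 18.2 kcal/mol and the trifluoromethyl member's at 19.9 kcal/mol at M06-2X/def2-TZVP: the oxazol-2-yl member has the lower barrier, by 1.7 kcal/mol. At ωB97M-V/def2-TZVP, the oxazol-2-yl member has a barrier of 17.3 kcal/mol and the trifluoromethyl member one of 19.2 kcal/mol, a gap of 1.9 kcal/mol with the oxazol-2-yl member as the lower. Going from M06-2X/def2-TZVP to ωB97M-V/def2-TZVP, the barrier of the oxazol-2-yl member moves by -0.9 kcal/mol, that of the trifluoromethyl member by -0.7 kcal/mol; with its sign, as the trifluoromethyl member's barrier less the oxazol-2-yl member's, the gap reads +1.7 kcal/mol and then +1.9 kcal/mol: a move of 0.2 kcal/mol. With 566 pairs of 461 reactions of this class counted, a gap moves by 0.2 kcal/mol in the median where a barrier moves by 0.6 kcal/mol (sizes alone), and by 0.5 kcal/mol or less in eight pairs of ten; among the 259 pairs with a called gap at M06-2X/def2-TZVP the order is the same at ωB97M-V/def2-TZVP for 251, the other way round for none and too close to call for 8; this pair is among those counted. Where a further pair of the class comes in, the estimate of the gap at ωB97M-V/def2-TZVP is the gap at M06-2X/def2-TZVP, to within 0.5 kcal/mol in eight cases of ten; the barriers themselves move at least twice as far: 0.6 kcal/mol in the median against 0.2 kcal/mol; none of these numbers says how accurate either level is. Worked on this pair: a move of 0.2 kcal/mol, within the allowance of 0.5 kcal/mol; the order of the two holds, with the oxazol-2-yl member the lower at M06-2X/def2-TZVP as at ωB97M-V/def2-TZVP.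

How often such an estimate holds was counted on some computed cases of the class; for further cases it may hold less often.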